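`Cc1ccc([C:4]2=[CH:9][CH:1]=[CH:5][C@H:3]2[SiH3:2])cc1>>Cc1ccc([C@:4]2([SiH3:2])[CH:9]=[CH:1][CH:5]=[CH:3]2)cc1`

`CO[C:4]1=[CH:9][CH:1]=[CH:5][C@@H:3]1[SiH3:2]>>CO[C@@:4]1([SiH3:2])[CH:9]=[CH:1][CH:5]=[CH:3]1`

Read from left to right, both reactions drawn here are of one class: each is a [1,5]-sigmatropic shift of a silyl group around a cyclopentadiene ring.

The single change between the two structures is the group on C4: a 4-methylphenyl group in the 4-methylphenyl member, a methoxy group in the methoxy member. The rest of each drawing is identical. Each reactant is a cyclopentadiene, a five-membered carbon ring with two carbon-carbon double bonds. Going round the ring, the atoms are C3, C4, C9, C1 and C5. In both reactants C4 is doubly bonded to C9 and C1 is doubly bonded to C5, while C3 is the saturated ring carbon, bearing one hydrogen and the silyl group, whose silicon is Si2. In both reactions the silyl group passes from C3 to the neighbouring ring atom C4: the Si2-C3 bond breaks and the Si2-C4 bond forms. The ring double bonds change places: C4-C9 drops to a single bond, C1-C5 drops to a single bond, C3-C5 rises to a double bond and C9-C1 rises to a double bond. The varied group stands directly on a reacting atom, the one that takes up the silicon. Each product is again a cyclopentadiene, now with C4 as the saturated ring carbon, bearing both the silyl group and the 4-methylphenyl or methoxy group, and with a hydrogen on C3.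

At 1.0 kcal/mol or less a gap counts as too close to call; a barrier means, for both members, the height above the reactant at its lowest located minimum; no structure is optimised anew for either level: the geometries are those of B3LYP-D3(BJ)/def2-SVP; all barriers here are electronic energies in the gas phase.

At B3LYP-D3(BJ)/def2-SVP the calculation gives 17.0 kcal/mol for the 4-methylphenyl member and 20.9 kcal/mol for the methoxy member, a gap of 3.9 kcal/mol with the 4-methylphenyl member as the lower.

At B3LYP-D3(BJ)/def2-TZVP one finds a barrier of 16.6 kcal/mol for the 4-methylphenyl member and of 20.3 kcal/mol for the methoxy member, a gap of 3.7 kcal/mol with the 4-methylphenyl member as the lower.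

Set against B3LYP-D3(BJ)/def2-SVP, B3LYP-D3(BJ)/def2-TZVP moves the 4-methylphenyl member's barrier by -0.4 kcal/mol and the methoxy member's by -0.6 kcal/mol; with its sign, as the methoxy member's barrier less the 4-methylphenyl member's, the gap reads +3.9 kcal/mol and then +3.7 kcal/mol: a move of 0.2 kcal/mol.

Taking the counted pairs of the class together, 132 pairs of 107 reactions, by size, the median move is 0.4 kcal/mol for a barrier and 0.3 kcal/mol for a gap, and eight gaps of ten move by 0.6 kcal/mol or less; of the 98 pairs whose gap is called at B3LYP-D3(BJ)/def2-SVP, the order is kept at B3LYP-D3(BJ)/def2-TZVP by 93, turned round by none and too close to call for 5; the count holds this pair too.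

Turning to a further pair of the class, carry the gap over from B3LYP-D3(BJ)/def2-SVP to B3LYP-D3(BJ)/def2-TZVP unchanged and allow 0.6 kcal/mol, which covers eight cases of ten; a single barrier moves further, though by less than twice as much: 0.4 kcal/mol in the median against 0.3 kcal/mol; these numbers leave aside how near either level comes to the truth.

This pair's gap moves by 0.2 kcal/mol, within the 0.6 kcal/mol that eight of ten keep; the 4-methylphenyl member has the lower barrier at B3LYP-D3(BJ)/def2-SVP and at B3LYP-D3(BJ)/def2-TZVP alike: the order holds.

How often such an estimate holds was counted on some computed cases of the class; for further cases it may hold less often.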